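The same nitrone, `[CH2:4]=[N+:9]([O-:1])C1CC1`, appears in both cases, with a cyclopropyl ring on N9 and with C4 and O1 as its two ends. It meets one of two alkynes, `C[C:5]#[C:3]c1c(F)c(F)c(F)c(F)c1F` or `C[C:5]#[C:3]c1cccnc1`. In each alkyne C5 bears a methyl group and C3 bears the aryl ring, and the pentafluorophenyl and 3-pyridyl groups are the one change. The group that varies stands directly on C3, an atom that gains a bond. The pentafluorophenyl case as drawn is `C1CC1[N+:9](=[CH2:4])[O-:1].C[C:5]#[C:3]c1c(F)c(F)c(F)c(F)c1F>>C[C:5]1=[C:3](c2c(F)c(F)c(F)c(F)c2F)[CH2:4][N:9](C2CC2)[O:1]1`. C4-C3 and O1-C5 form, and a five-membered ring closes.

The forecaster assumed that a nitrone with no substituent on C4 would be a fairly nucleophilic dipole. It reasoned that the filled orbital of the nitrone would pair chiefly with the empty orbital of the alkyne. The forecaster thought the barrier would respond to how low that empty orbital lies and how polarized the triple bond is. It reasoned that five fluorines would lower that orbital substantially, while a 3-pyridyl ring should behave much like an ordinary phenyl ring with a mild pull from its nitrogen. The forecaster expected the lower barrier for the pentafluorophenyl member, and it guessed the size of the gap as well.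

Here the level is ωB97M-V/def2-TZVP//B3LYP-D3(BJ)/def2-SVP in the gas phase, energies are told in electronic energy and a barrier is measured from the complex of the two partners, save where something else is named. The blind forecast that the pentafluorophenyl member would have the lower barrier holds: the barrier in electronic energy above the complex of the two partners at ωB97M-V/def2-TZVP//B3LYP-D3(BJ)/def2-SVP in the gas phase for the 3-pyridyl member, 20.8 kcal/mol, is higher than that for the pentafluorophenyl member, 18.4 kcal/mol. As to the size of the gap, the blind forecast of 2.0 kcal/mol for the gap by which the pentafluorophenyl member would lie below the other, both barriers taken in electronic energy above the complex of the two partners at ωB97M-V/def2-TZVP//B3LYP-D3(BJ)/def2-SVP in the gas phase, came out 0.4 kcal/mol too small, which counts as a hit. Across the one change, the barrier in electronic energy above the complex of the two partners at ωB97M-V/def2-TZVP//B3LYP-D3(BJ)/def2-SVP in the gas phase of the 3-pyridyl member lies 2.4 kcal/mol above that of the pentafluorophenyl member.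

For the transition states, the charges are IAO charges and the bond orders are of Wiberg's kind, in the IAO basis, at B3LYP-D3(BJ)/def2-SVP. The bond to ask about at once is C4-C3, on the atom that carries the varied ring, and beside it O1-C5 at the methyl end of the alkyne. C4-C3 and O1-C5 are about equally far along at the transition state of the pentafluorophenyl member, and C4-C3 and O1-C5 are about equally far along at the transition state of the 3-pyridyl member. On the position along the path, the transition state is early in both members. The two members are about the same in the mean share of their change in bond order that the two forming bonds have made, the charge on C4, the charge on O1, the charge on C3 and the synchronicity, all at the transition state. The methyl-bearing atom C5 carries a charge of 0.07 e on C5 at the transition state of the pentafluorophenyl member, beside a charge of 0.05 e on C5 at the transition state of the 3-pyridyl member.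

At the product end of the path, the reaction energy in electronic energy between the minima at the two ends of the path at ωB97M-V/def2-TZVP//B3LYP-D3(BJ)/def2-SVP in the gas phase for the pentafluorophenyl member, -42.9 kcal/mol, is lower than that for the 3-pyridyl member, -41.1 kcal/mol. Another reading of the two barriers remains. The pentafluorophenyl member has a barrier of 16.1 kcal/mol in electronic energy above the complex of the two partners at B3LYP-D3(BJ)/def2-SVP in the gas phase for the pentafluorophenyl member. The 3-pyridyl member has a barrier of 18.8 kcal/mol in electronic energy above the complex of the two partners at B3LYP-D3(BJ)/def2-SVP in the gas phase for the 3-pyridyl member.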